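The two reactions `C=[C:2]=[N:9]/[N:5]=[N:6]/O>>C=[C:2]1[N:9]=[N:5][N:6]1O` and `C=[C:2]=[N:9]/[N:5]=[N:6]/C>>C=[C:2]1[N:9]=[N:5][N:6]1C` are drawn alike except for one group. In each, a chain runs from the cumulated carbon C2 through N9 and N5 to N6, and the far end N6 closes onto C2, so that a ring of four atoms results, with an exocyclic methylene group left on C2. N6-C2 forms; in the drawn structures N9-C2 drops to a single bond, N5-N9 rises to a double bond, and the azo bond between N5 and N6 drops to a single bond. The group that varies sits directly on N6, an atom that receives the new bond: a hydroxy group in `C=C=N/N=N/O`, a methyl group in `C=C=N/N=N/C`.

From the structures, the forecaster reasoned that the oxygen lone pair would feed into the azo double bond and stabilise the open hydroxy reactant. It reasoned that this donation would be given up as N6 closes onto C2, and that the lone pairs on the neighbouring nitrogen and oxygen would repel each other in the ring. The methyl group was expected to push some electron density onto N6 and to make it a good partner for C2. The forecaster expected the methyl member to reach its transition state more easily, and it thought the difference would be moderate because both members share the same ring closure.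

Before any energy is named: what follows is electronic energy at ωB97M-V/def2-TZVP on geometries from B3LYP-D3(BJ)/def2-SVP in the gas phase wherever nothing else is named, with each barrier counted from the minimum at the reactant end of the path. On the order of the two barriers, the blind forecast that the methyl member would have the lower barrier holds: the barrier in electronic energy above the minimum at the reactant end of the path at ωB97M-V/def2-TZVP//B3LYP-D3(BJ)/def2-SVP in the gas phase for the methyl member, 27.9 kcal/mol, is lower than that for the hydroxy member, 32.5 kcal/mol. In the calculation, the barrier in electronic energy above the minimum at the reactant end of the path at ωB97M-V/def2-TZVP//B3LYP-D3(BJ)/def2-SVP in the gas phase of the hydroxy member lies 4.6 kcal/mol above that of the methyl member. The blind forecast of 2.5 kcal/mol for the gap by which the methyl member would lie below the other, both barriers taken in electronic energy above the minimum at the reactant end of the path at ωB97M-V/def2-TZVP//B3LYP-D3(BJ)/def2-SVP in the gas phase, came out 2.1 kcal/mol too small.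

The transition states come next, where the reacting atoms form a ring of four atoms; by bond order is meant the Wiberg bond order in the IAO basis, by charge the IAO charge, at B3LYP-D3(BJ)/def2-SVP. The bond to ask about is the one made at the substituted atom: the share of its change in bond order that N6-C2 has made at the transition state of the methyl member, 48%, and that at the transition state of the hydroxy member, 49%, are about the same. As to position along the path, the transition state is central in both members. On the substituted nitrogen itself, the charge on N6 at the transition state of the hydroxy member, 0.02 e, is more positive than that at the transition state of the methyl member, -0.13 e. At its partner in the new bond, the charge on C2 at the transition state of the hydroxy member, 0.19 e, is more negative than that at the transition state of the methyl member, 0.23 e. For the end of the step, the reaction energy in electronic energy between the minima at the two ends of the path at ωB97M-V/def2-TZVP//B3LYP-D3(BJ)/def2-SVP in the gas phase for the methyl member, -1.1 kcal/mol, is lower than that for the hydroxy member, 11.4 kcal/mol. The geometry's own level can be set beside this: the hydroxy compound shows a barrier for the hydroxy member of 31.8 kcal/mol in electronic energy above the minimum at the reactant end of the path at B3LYP-D3(BJ)/def2-SVP in the gas phase. Its methyl counterpart shows a barrier for the methyl member of 27.6 kcal/mol in electronic energy above the minimum at the reactant end of the path at B3LYP-D3(BJ)/def2-SVP in the gas phase.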